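In `[H]/N=[C:9](\[C:2](C)=[NH+:7]/[CH2-:3])[CH2:8]C>>C[C:2](=[C:9]=N)[NH:7][CH2:3][CH2:8]C`, the bond to make is C3-C8 and the bond to break is C8-C9. A carbon-carbon bond forms, a carbon-carbon bond breaks, a carbon-carbon single bond becomes a double bond and a carbon-nitrogen double bond becomes a single bond: this step and the other members of its class, steps that start from one molecule, taken from a public data set and computed anew, share this pattern of bonds. In the steps of one class the same bonds change and the same ones share an atom; the members have at most 9 non-hydrogen atoms.

The starting material is an open chain with two formal charges. C3 is a methylene end that bears the minus charge, and it is bonded to N7, which bears the plus charge and one hydrogen. N7 is doubly bonded to C2. C2 carries a methyl group and is singly bonded to C9. C9 is an imine carbon: it holds a double bond to a nitrogen with one hydrogen, and it carries an ethyl group through C8, the methylene carbon of that ethyl. C3-C8 forms between the charged methylene end and this ethyl methylene, and C8-C9 breaks, which takes the ethyl group off C9 and puts it on C3. In the same step C2-C9 rises to a double bond. The product is an uncharged ketenimine. N7 now bears a propyl chain, whose new carbon-carbon bond is C3-C8, and it is a neutral amine nitrogen that keeps its hydrogen. C9 stands between two double bonds, one to C2 and one to its nitrogen.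

Both barriers are electronic energies in the gas phase, counted from the minimum at the reactant end of the path, on geometries from B3LYP-D3(BJ)/def2-SVP. This step's barrier is 53.2 kcal/mol at B3LYP-D3(BJ)/def2-SVP and 51.1 kcal/mol at ωB97M-V/def2-TZVP: it moves by -2.1 kcal/mol. That move has a median of +0.7 kcal/mol in its class (38 steps computed alike) and runs from -3.6 kcal/mol to +3.0 kcal/mol in eight of ten: this step lies inside that span. The class moves by +0.7 kcal/mol in the median, by less than its allowance; on a single step the median may help or not; for a next step computed alike expect the barrier at ωB97M-V/def2-TZVP within 4.3 kcal/mol of its barrier at B3LYP-D3(BJ)/def2-SVP plus the class's median: it held in eight of ten or more of these steps. This step's own barriers, 53.2 kcal/mol at B3LYP-D3(BJ)/def2-SVP and 51.1 kcal/mol at ωB97M-V/def2-TZVP, differ by 2.1 kcal/mol; the class's median added gives a sum of 53.9 kcal/mol, 2.8 kcal/mol away: within the allowance; on this step the median added makes the miss larger, not smaller. This step is itself among the 38 steps counted.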